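What a forecaster could see here was the drawn structures, the bonds that change, the level and the medium; what it could not see was any number of the calculation, whether energy, length or bond order. The step as drawn is `C[C:3](=O)[O:2][N-:8][C:9](=O)[CH3:5]>>O=[C:9]=[N:8][CH3:5].C[C:3](=O)[O-:2]`. The step drawn here, read from left to right, is a Lossen rearrangement of an O-acyl hydroxamate anion to an isocyanate and a carboxylate ion. The reactant `[CH3:5][C:9](=O)[N-:8][O:2][C:3](C)=O` carries its formal negative charge on N8. That nitrogen is bonded to the carbonyl carbon C9 and to O2, the oxygen of an acetate ester, and C9 bears the methyl carbon C5. On the product side stand the isocyanate `[CH3:5][N:8]=[C:9]=O` and the carboxylate ion `C[C:3](=O)[O-:2]`. Reading the two sides against each other, C5-N8 forms, C5-C9 breaks and N8-O2 breaks. The methyl group has therefore moved from carbon to nitrogen, and the oxygen has left with its acyl group.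

From these drawings alone the forecaster reasoned that the weak and polarized nitrogen-oxygen bond and the departing acetate would supply the driving force. It reasoned that a methyl group would be a poor migrator with no lone pair or pi system to offer at a bridging position. That poor migration should keep the barrier from being low. The forecaster argued that the anionic nitrogen would push electron density into the breaking bond and would keep the step from being sluggish. The forecaster inferred a value for the barrier by weighing these effects against each other. For the geometry, the forecaster pictured C5 bridging C9 and N8 at the saddle point. The new C5-N8 bond should still be long there, since a bridging methyl would be held only loosely. N8-O2 should be stretched at that point and should remain unsevered, on the mistaken premise that a developing lone pair on nitrogen would be what expels the acetate; the anionic N8 has its lone pairs from the start, and the new one develops on O2. The forecaster concluded that breaking and making would stand at similar stages and that the transition state would be central.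

What the calculation locates is a saddle point with a single imaginary frequency of 551i cm-1, and the path runs in one stage. The distances in the reactant give the starting scale, with C5-C9 measuring 1.52 Å at the reactant end of the path and N8-O2 measuring 1.46 Å. The finished bond gives the other end of that scale, with C5-N8 measuring 1.43 Å at the product end of the path. At the saddle point the new bond appears as C5-N8 measuring 2.02 Å at the transition state; the forecast of 2.00 Å for C5-N8 was 0.02 Å too short, which counts as a hit. In the same optimised structure the bond to the acyloxy oxygen stands with N8-O2 measuring 2.20 Å, and the forecast of 1.90 Å for N8-O2 was 0.30 Å too short. The bond that the methyl carbon leaves stands with C5-C9 measuring 1.71 Å.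

Distances give one view of this structure and bond orders give another. The charges are IAO charges and the bond orders are of Wiberg's kind, in the IAO basis, at B3LYP-D3(BJ)/ma-def2-SVP (with p functions on hydrogen). The three bonds drawn to change carry C5-N8 with a bond order of 0.34 at the transition state, C5-C9 with a bond order of 0.58 and N8-O2 with a bond order of 0.22. Beside them the calculation has C9-N8 with a bond order of 1.73 and O2-C3 with a bond order of 1.40. The oxygen that departs appears as O2 with a charge of -0.28 e at the reactant end of the path and then as O2 with a charge of -0.61 e at the transition state. How far has each bond come at this point? C5-N8 has made 33% of its change in bond order, while C5-C9 has made 41% of its change in bond order and N8-O2 has made 75% of its change in bond order. The breaking of N8-O2 thus runs further ahead of the making of C5-N8 than the forecast of similar stages allowed. On average the three forming and breaking bonds stand at 50% of their change in bond order, with a synchronicity of 0.75 at the transition state. The blind forecast that the transition state would be central holds: the transition state is central. In the motion over the saddle point, N8-O2 makes up 45% of the stretching of the three forming and breaking bonds in the imaginary mode, and C5-N8 makes up 30% of the stretching of the three forming and breaking bonds in the imaginary mode. At the transition state, N8-O2 is further along than C5-N8, and at the transition state, C5-C9 is less advanced than N8-O2.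

That leaves the height of the step. Energies are given in electronic energy at M06-2X/def2-TZVP//B3LYP-D3(BJ)/ma-def2-SVP (with p functions on hydrogen) in a conductor-like polarizable continuum model of water, unless something else is named, and a barrier is counted from the minimum at the reactant end of the path; the geometries were optimised in that medium too. The step carries a -29.7 kcal/mol reaction energy in electronic energy between the minima at the two ends of the path at M06-2X/def2-TZVP//B3LYP-D3(BJ)/ma-def2-SVP (with p functions on hydrogen) in a conductor-like polarizable continuum model of water. The barrier in electronic energy above the minimum at the reactant end of the path in a conductor-like polarizable continuum model of water, always with the saddle point and the minima on both sides as optimised at B3LYP-D3(BJ)/ma-def2-SVP (with p functions on hydrogen), comes to 28.0 kcal/mol at B3LYP-D3(BJ)/ma-def2-SVP (with p functions on hydrogen), 25.2 kcal/mol at B3LYP-D3(BJ)/def2-TZVP, 29.7 kcal/mol at PBE0-D3(BJ)/def2-TZVP, 30.5 kcal/mol at ωB97M-V/def2-TZVP and 31.3 kcal/mol at M06-2X/def2-TZVP. The blind forecast of 23.0 kcal/mol for the barrier in electronic energy above the minimum at the reactant end of the path at M06-2X/def2-TZVP//B3LYP-D3(BJ)/ma-def2-SVP (with p functions on hydrogen) in a conductor-like polarizable continuum model of water was 8.3 kcal/mol too low.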